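Three groups sit at the reacting atoms in `CC(=O)[N-:6][N+:1](C)=[CH2:8].N#CC[CH:5]=[CH2:3]>>CC(=O)[N:6]1[N:1](C)[CH2:8][CH2:3][C@H:5]1CC#N`: an acetyl group on N6, a methyl group on N1 and a cyanomethyl group on C5. The step drawn here, read from left to right, is a 1,3-dipolar cycloaddition of an azomethine imine to an alkene. Two molecules stand on the left. The azomethine imine `[CH2:8]=[N+:1](C)[N-:6]C(C)=O` has a chain of three atoms, N6, N1 and C8: N6 carries the negative formal charge, N1 carries the positive one, and N1 is double-bonded to C8, a methylene end. The alkene `[CH2:3]=[CH:5]CC#N` has its double bond between C5 and C3. C5 bears one hydrogen and the cyanomethyl group, whose cyano group is joined to C5 through one methylene carbon, and C3 is a methylene end. One neutral molecule stands on the right, `CC(=O)[N:6]1[C@H:5](CC#N)[CH2:3][CH2:8][N:1]1C`, and its ring has five atoms: N6, N1, C8, C3 and C5. C8-C3 forms between the two methylene ends. N6-C5 forms between the nitrogen with the acetyl group and the carbon with the cyanomethyl group. C8-N1 drops to a single bond, and C3-C5 drops to a single bond. In the product, C5 has four different substituents, namely N6, C3, the cyanomethyl group and a hydrogen, and the drawing gives this stereocentre one configuration. The energies are electronic, in the gas phase; a reaction energy is the difference between the separate, relaxed molecules of the two sides; the two levels differ in how the energy is computed, not in the structures: the geometries are those of B3LYP-D3(BJ)/def2-SVP. At B3LYP-D3(BJ)/def2-SVP this step's reaction energy is -50.6 kcal/mol; at B3LYP-D3(BJ)/def2-TZVP it is -42.5 kcal/mol: the reaction energy shifts by +8.1 kcal/mol. Within the class, over 238 counted steps, the median shift is +8.8 kcal/mol and eight of ten fall between +8.0 kcal/mol and +10.1 kcal/mol; among those counted, this step lies inside that span. On a further step of the class, the class's rule gives that step's reaction energy at B3LYP-D3(BJ)/def2-TZVP as the one at B3LYP-D3(BJ)/def2-SVP plus 8.8 kcal/mol, with a margin of 1.3 kcal/mol (how far that span reaches from its median); the margin is on the shift between the two levels alone, not on how accurate either level is. This step by the rule: -50.6 kcal/mol plus 8.8 kcal/mol comes to -41.8 kcal/mol; the calculation at B3LYP-D3(BJ)/def2-TZVP has -42.5 kcal/mol, 0.7 kcal/mol away, inside the margin.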